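In `C[C:8]#[N+:3][O-:1]` the carbon C8 carries a methyl group, and in `[CH:8]#[N+:3][O-:1]` the same carbon carries a hydrogen; nothing else differs between the two reactions. N3 stands between C8 and O1 in both. The alkene partner is the same in both, `[CH2:6]=[C:9](COC)C(=O)OC`, with the ester group and the methoxymethyl group on C9 and a methylene end at C6. The new bonds C8-C9 and O1-C6 form, C9-C6 drops to a single bond, C8-N3 drops to a double bond, and a ring of five atoms closes. The varied group therefore sits directly on an atom that gains a bond, and that bond ends at the substituted alkene carbon.

From the structures one would expect two opposing influences of the methyl group. A methyl group on C8 should donate mildly and should help the reaction with an alkene that carries an ester group. That gain was expected to be weak. The forecaster reasoned that the methyl group would sit on the atom approaching the substituted C9 and would have to bend away from the dipole axis. This bending should cost distortion energy that a hydrogen would largely be spared. The forecaster judged that this penalty would outweigh the gain. The forecaster expected the hydrogen member to have the lower barrier, and it guessed a figure for the gap between the two.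

What follows is electronic energy at ωB97M-V/def2-TZVP on geometries from B3LYP-D3(BJ)/def2-SVP in the gas phase wherever nothing else is named, with each barrier counted from the separated molecules. The blind forecast that the hydrogen member would have the lower barrier does not hold: the barrier in electronic energy above the separated molecules at ωB97M-V/def2-TZVP//B3LYP-D3(BJ)/def2-SVP in the gas phase for the methyl member, 11.6 kcal/mol, is lower than that for the hydrogen member, 14.4 kcal/mol. As to the size of the gap, the blind forecast of 2.5 kcal/mol for the gap by which the hydrogen member would lie below the other, both barriers taken in electronic energy above the separated molecules at ωB97M-V/def2-TZVP//B3LYP-D3(BJ)/def2-SVP in the gas phase, came out 5.3 kcal/mol too large. In the calculation, the barrier in electronic energy above the separated molecules at ωB97M-V/def2-TZVP//B3LYP-D3(BJ)/def2-SVP in the gas phase of the methyl member lies 2.8 kcal/mol below that of the hydrogen member. The method of the geometries supplies a second pair of barriers: the barrier in electronic energy above the separated molecules at B3LYP-D3(BJ)/def2-SVP in the gas phase for the methyl member, 6.6 kcal/mol, is lower than that for the hydrogen member, 10.4 kcal/mol.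

The transition states come next, and the atom that carries the varied group is the place to begin. The methyl member shows C8-C9 measuring 2.26 Å at the transition state of the methyl member, and the hydrogen member shows C8-C9 measuring 2.23 Å at the transition state of the hydrogen member. The other forming bond runs from O1 to the methylene end C6, and there O1-C6 at the transition state of the methyl member, 2.10 Å, is shorter than that bond at the transition state of the hydrogen member, 2.24 Å.

Bond orders give a second view of how far each bond has come, and bond orders are Wiberg bond orders in the IAO basis, at B3LYP-D3(BJ)/def2-SVP. The mean share of their change in bond order that the two forming bonds have made at the transition state of the hydrogen member, 29%, and that at the transition state of the methyl member, 31%, are about the same, and the transition state is early in both members. Turning to the evenness of the two forming bonds, the synchronicity at the transition state of the methyl member, 0.89, is smaller than that at the transition state of the hydrogen member, 1.00. At the transition state of the hydrogen member, O1-C6 and C8-C9 are about equally far along.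

The step ends at the rings of `COC[C@@]1(C(=O)OC)CON=C1C` and `COC[C@]1(C(=O)OC)C=NOC1`, and for these two products the reaction energy in electronic energy between the separate, relaxed molecules of the two sides at ωB97M-V/def2-TZVP//B3LYP-D3(BJ)/def2-SVP in the gas phase for the hydrogen member, -46.3 kcal/mol, and that for the methyl member, -46.2 kcal/mol, are about the same.

Which distance at the transition state goes with the barrier in this pair?

In this pair the lower barrier in electronic energy above the separated molecules at ωB97M-V/def2-TZVP//B3LYP-D3(BJ)/def2-SVP in the gas phase goes with the shorter O1-C6 distance at the transition state.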